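How high is the barrier of this step? The reaction as drawn is `c1cc(CNC(c2cc(C#N)[c:3]c(OC[CH:6]=[CH2:4])c2O)=O)ccc1F>>c1(ccc(cc1)CNC(c1c(O)c2OC[C@H:6]([CH2:4])[c:3]2c(C#N)c1)=O)F`. As drawn, the step is a closure of a five-membered ring by an aryl radical at an allyl group.

On the left, C3 is a ring carbon that carries the radical centre. One of its ring neighbours bears the cyano group; the other bears the oxygen of the allyl ether, and the next carbon around the ring carries a hydroxy group. The allyl chain runs from that oxygen through a methylene group to C6, which is double-bonded to the terminal carbon C4. One bond forms, C6-C3. The double bond C4-C6 becomes a single bond, and in the product C4 is a methylene group bearing the radical centre. The product has a five-membered ring, which holds the ether oxygen and is fused to the aromatic ring.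

At the transition state, how far apart are C6 and C3? And how much has C4-C6 stretched there? The optimised structure shows a C6-C3 separation of 2.36 Å in the transition state and a C4-C6 distance of 1.34 Å in the transition structure. Beside these stand a C4-C6 distance of 1.32 Å at the reactant end, a C4-C6 distance of 1.48 Å in the path's last minimum and a C6-C3 distance of 1.52 Å at the end of the path.

What, then, are the energies of the step? In what comes next, the zero is the path's first minimum, with gas-phase free energy (298 K and 1 atm, low modes after Grimme). The source of both energies and geometries is the neural network potential OrbMol v2. The calculation gives a barrier of 1.5 kcal/mol. The step comes with a -34.2 kcal/mol reaction energy between the two end minima. The path was followed from one initial conformer. The potential approximates ωB97M-V/def2-TZVPD.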